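Bonds, straight from the drawing: `C[N+:4](=[CH2:9])[N-:1]C(=O)C(F)(F)F.CS(=O)(=O)[C:6](C)=[CH2:8]>>CS(=O)(=O)[C@:6]1(C)[N:1](C(=O)C(F)(F)F)[N:4](C)[CH2:9][CH2:8]1`. C9-C8 forms, and N1-C6 forms. C9-N4 drops to a single bond, and C8-C6 drops to a single bond. No pair of bonded atoms comes apart. I check each partner next. In `[CH2:9]=[N+:4](C)[N-:1]C(=O)C(F)(F)F`, N4 carries a methyl group and the methylene end C9, and N1 carries the trifluoroacetyl group. The formal charges are drawn as plus on N4 and minus on N1. In `[CH2:8]=[C:6](C)S(C)(=O)=O`, C6 carries the methylsulfonyl group and a methyl group, and C8 is the methylene end. The product `CN1CC[C@](C)(S(C)(=O)=O)N1C(=O)C(F)(F)F` has a ring of five atoms.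

The step drawn here, read from left to right, is a 1,3-dipolar cycloaddition of an azomethine imine to an alkene.

The transition state has the exo shape, with the methylsulfonyl group as the reference group. Now I list what is open. How high is the saddle point? Counted from where? Does the number stay put on the same geometries at other levels? Where does the step end?

I settle the terms: barriers are counted from the separated molecules; unless something else is named they are given in electronic energy, in the gas phase, at ωB97M-V/def2-TZVP//B3LYP-D3(BJ)/def2-SVP. For this saddle point the calculation gives a 13.3 kcal/mol barrier in electronic energy above the separated molecules at ωB97M-V/def2-TZVP//B3LYP-D3(BJ)/def2-SVP in the gas phase.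

That count begins with the two molecules apart. The partners also form a complex, and this minimum at the reactant end of the path is a starting point of its own. I take it as the zero and get an 11.9 kcal/mol barrier in electronic energy above the complex of the two partners at ωB97M-V/def2-TZVP//B3LYP-D3(BJ)/def2-SVP in the gas phase.

Now I move to the level of the geometries and compare the two zeros there. Counted from the complex of the two partners the barrier in electronic energy at B3LYP-D3(BJ)/def2-SVP in the gas phase is 4.0 kcal/mol higher than counted from the separated molecules. The depth of the complex is no sharp number here: in a double-zeta basis close partners borrow each other's basis functions, and that lowers both the complex and the transition state by a few kcal/mol against the separated molecules.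

Next I keep the structures and change the level. With the saddle point and the minima on both sides kept as optimised at B3LYP-D3(BJ)/def2-SVP, the barrier in electronic energy above the separated molecules in the gas phase comes to 4.4 kcal/mol at B3LYP-D3(BJ)/def2-SVP, 11.9 kcal/mol at B3LYP-D3(BJ)/def2-TZVP, 10.1 kcal/mol at M06-2X/6-31G(d), 15.0 kcal/mol at M06-2X/def2-TZVP and 13.3 kcal/mol at ωB97M-V/def2-TZVP.

I take the shifts against the geometry's own level one at a time. In electronic energy in the gas phase, the change from B3LYP-D3(BJ)/def2-SVP to B3LYP-D3(BJ)/def2-TZVP//B3LYP-D3(BJ)/def2-SVP raises the barrier, counted from the separated molecules, by 7.5 kcal/mol. Next, in electronic energy in the gas phase, the change from B3LYP-D3(BJ)/def2-SVP to M06-2X/6-31G(d)//B3LYP-D3(BJ)/def2-SVP raises the barrier, counted from the separated molecules, by 5.7 kcal/mol. And finally, in electronic energy in the gas phase, the change from B3LYP-D3(BJ)/def2-SVP to M06-2X/def2-TZVP//B3LYP-D3(BJ)/def2-SVP raises the barrier, counted from the separated molecules, by 10.6 kcal/mol.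

That leaves the end of the path. The step has a reaction energy in electronic energy between the minima at the two ends of the path at B3LYP-D3(BJ)/def2-SVP in the gas phase that comes to -45.7 kcal/mol. The path shows a reaction energy in electronic energy between the minima at the two ends of the path at ωB97M-V/def2-TZVP//B3LYP-D3(BJ)/def2-SVP in the gas phase that comes to -47.0 kcal/mol.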